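How far does the barrier of this step depend on the kind of calculation, and what do I allow for on the next step of its class?

Let us take it slowly, and start with the groups at the reacting atoms, which can be read off the reaction as drawn: `C[C:1](=[O:3])[C:2](c1ccccn1)=[C:9]=[O:6].C1C[C:8](=[O:4])C1>>C[C:1]1=[C:2](c2ccccn2)[C:9](=[O:6])[O:4][C:8]2(CCC2)[O:3]1`. As drawn, from left to right, this step is a [4+2] cycloaddition of an alpha-oxoketene with a carbonyl compound to a 1,3-dioxin-4-one.

Go through the left-hand molecule, `C[C:1](=[O:3])[C:2](=[C:9]=[O:6])c1ccccn1`, from its methyl end. C1 carries a methyl group and is doubly bonded to O3, so that end is a methyl ketone. Beside it stands C2, joined to C1 by a single bond. C2 carries a pyridine ring, attached through the ring carbon next to the ring nitrogen, and it is doubly bonded to C9. C9 is doubly bonded to O6 and carries nothing else. The chain O3, C1, C2, C9 is thus a row of four atoms. The partner, `[O:4]=[C:8]1CCC1`, is cyclobutanone, a four-membered carbon ring holding one carbonyl group. Its carbonyl carbon is C8 and its carbonyl oxygen is O4; the neighbours of C8 are two ring methylene groups.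

Now the bonds. Two bonds form: O3-C8 joins the ketone oxygen to the carbonyl carbon of the partner, and C9-O4 joins the end carbon of the chain to the carbonyl oxygen of the partner. C1-C2 rises to a double bond. O3-C1 drops to a single bond, and so do C2-C9 and C8-O4.

What is new in `C[C:1]1=[C:2](c2ccccn2)[C:9](=[O:6])[O:4][C:8]2(CCC2)[O:3]1` is a six-membered ring of two oxygens and four carbons. C8 now bears both O3 and O4 and remains in its four-membered ring, a spiro centre, while C9 bears O4 and O6.

Geometries from B3LYP-D3(BJ)/def2-SVP; on them electronic energies in the gas phase, barriers from the separated molecules. -1.2 kcal/mol: by so much this step's barrier moves from M06-2X/def2-TZVP, 8.1 kcal/mol, to ωB97M-V/def2-TZVP, 6.9 kcal/mol. Over 44 steps of the class, computed alike, that change has a median of -1.6 kcal/mol; its middle eight tenths run from -2.1 kcal/mol to -1.2 kcal/mol: this step lies at the upper edge of that span. Add the class's median to a barrier at M06-2X/def2-TZVP: in eight of ten or more of these steps the sum lay within 0.5 kcal/mol of the barrier at ωB97M-V/def2-TZVP; on a next step of the class allow for as much. This step's own sum, 6.5 kcal/mol, misses its barrier at ωB97M-V/def2-TZVP by 0.4 kcal/mol: within the allowance; taken as it is, the barrier at M06-2X/def2-TZVP misses that at ωB97M-V/def2-TZVP by 1.2 kcal/mol; this step is one of the 44 steps counted.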